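Groups at the reacting atoms, read straight off the drawing: `CC[C:8]#[N+:5][CH2-:1].C1CC1[CH:2]=[CH2:3]>>CC[C:8]1=[N:5][CH2:1][CH2:3][C@H:2]1C1CC1`. As drawn, from left to right, this step is a 1,3-dipolar cycloaddition of a nitrile ylide to an alkene. The ylide is a three-atom chain. C8 carries an ethyl group and a triple bond to N5, N5 carries the formal plus charge, and C1 is a methylene end with the formal minus charge. The alkene is vinylcyclopropane: C2 carries one hydrogen and the cyclopropyl group, and C3 is a terminal methylene with two hydrogens. Two bonds form. C8-C2 joins the ethyl-bearing end of the ylide to the cyclopropyl-bearing alkene carbon, and C1-C3 joins the two methylene ends. C2-C3 drops to a single bond. New in the product is an uncharged five-membered ring of C8, N5, C1, C3 and C2. C8 now bears the ethyl group and a double bond to N5, and C2 is a stereocentre bearing its hydrogen and the cyclopropyl group. Both barriers are electronic energies in the gas phase, counted from the separated molecules, on geometries from B3LYP-D3(BJ)/def2-SVP. From B3LYP-D3(BJ)/def2-SVP to B3LYP-D3(BJ)/def2-TZVP this step's barrier goes from 4.1 kcal/mol to 5.9 kcal/mol: by +1.8 kcal/mol. In its class the 250 steps computed alike have a median move of +1.9 kcal/mol; between +1.4 kcal/mol and +2.6 kcal/mol fall eight of ten moves: this step lies inside that span. Take the barrier at B3LYP-D3(BJ)/def2-SVP of a next step computed alike and add the median of its class; the barrier at B3LYP-D3(BJ)/def2-TZVP should lie within 0.7 kcal/mol of that: eight of ten or more of the counted steps lay inside. Left as they are, this step's two barriers are 1.8 kcal/mol apart; with the median added the sum reads 6.0 kcal/mol and misses by 0.1 kcal/mol: within the allowance. This step belongs to the 250 steps counted.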